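The reaction as drawn is `CC(C)O/C=[C:2]1\[CH2:5][C:4](=O)[O:7]1>>CC(C)OC=[C:2]=[CH2:5].O=[C:4]=[O:7]`. As drawn, from left to right, this step is a loss of carbon dioxide from a 4-alkylidene beta-lactone to an allene. The reactant holds a four-membered ring made up of C2, C5, C4 and O7. Outside the ring, C2 carries a double bond to a methine carbon, and that carbon bears an isopropoxy group through its ether oxygen. C5 is a methylene carbon with two hydrogens, bonded to C2 and C4. C4 is a carbonyl carbon: it bears an oxygen outside the ring by a double bond and is singly bonded to the ring oxygen O7, whose other bond goes to C2. Two bonds break in this step: C5-C4 and O7-C2. C5-C2, a single bond in the reactant, rises to a double bond. C4-O7 also rises to a double bond. In the allene, C2 is doubly bonded to the methine carbon and to C5. The carbon dioxide consists of C4, O7 and the carbonyl oxygen of the reactant. Every structure stays as optimised in the gas phase; a solvent model changes the energy alone; the barriers told here are electronic energies, all at B3LYP-D3(BJ)/def2-SVP; each barrier stands above the reactant at its lowest located minimum. For this step a barrier of 47.4 kcal/mol in the gas phase stands beside one of 46.1 kcal/mol in a conductor-like polarizable continuum model of acetonitrile; the shift with the change of medium is -1.3 kcal/mol. Looking at all 62 counted steps of this class, a median shift of -2.1 kcal/mol is found, and a span of -3.6 kcal/mol to -0.7 kcal/mol for eight of ten; this step belongs to those counted and lies within that span. As for a further step of this class, the barrier in the conductor-like model of acetonitrile is estimated as the one in the gas phase less 2.1 kcal/mol; the margin that goes with the estimate is 1.5 kcal/mol, the farthest that the span runs from its median; the margin speaks of the shift alone and leaves open whether the continuum model is right; more than half of the median shift is margin here (1.5 kcal/mol of 2.1 kcal/mol): the direction carries to a further step, the size much less so. With this step's own numbers the rule reads 47.4 kcal/mol less 2.1 kcal/mol, or 45.3 kcal/mol, beside 46.1 kcal/mol computed in the conductor-like model of acetonitrile; the gap, 0.8 kcal/mol, lies inside the margin; with nothing taken off the gap would be 1.3 kcal/mol.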